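Begin with the groups around the reacting atoms in `Clc1ccc([CH2:2][C:3](=[O:7])[N-:1][Br:8])cc1>>Clc1ccc([CH2:2][N:1]=[C:3]=[O:7])cc1.[Br-:8]`. N1 carries the bromine Br8 and a formal negative charge. N1 is bonded to the carbonyl carbon C3, which bears O7 and the methylene carbon C2, and C2 in turn carries a para-chlorophenyl ring.

As drawn, from left to right, this step is a Hofmann rearrangement of an N-haloamide anion to an isocyanate and a halide ion.

What must change can be read off the two sides. C2-N1 forms, C2-C3 breaks and N1-Br8 breaks. C3-N1 rises to a double bond.

The drawing holds no energy, so what can be argued from it alone? The forecaster reasoned that C2 would migrate well, since partial positive character would spread into the ring. It judged that the chlorine would change little. From the structures one would expect bromide to be an excellent leaving group. The forecaster thought the polar continuum would stabilise that ion and pull the barrier down. It argued that the neutral isocyanate and the solvated bromide would lie beneath the reactant anion. The forecaster concluded that the step should be strongly downhill overall.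

A sceptic asks next what any height is a height of: which kind of energy, and counted from where? What follows is electronic energy at ωB97M-V/def2-TZVP on geometries from B3LYP-D3(BJ)/ma-def2-SVP (with p functions on hydrogen) in a conductor-like polarizable continuum model of water wherever nothing else is named, with each barrier counted from the reactant at its lowest located minimum; the geometries were optimised in that medium too.

How high, then, is the climb? The calculation gives a 19.4 kcal/mol barrier in electronic energy above the reactant at its lowest located minimum at ωB97M-V/def2-TZVP//B3LYP-D3(BJ)/ma-def2-SVP (with p functions on hydrogen) in a conductor-like polarizable continuum model of water. The blind forecast of 18.0 kcal/mol for the barrier in electronic energy above the reactant at its lowest located minimum at ωB97M-V/def2-TZVP//B3LYP-D3(BJ)/ma-def2-SVP (with p functions on hydrogen) in a conductor-like polarizable continuum model of water came out 1.4 kcal/mol too low, which counts as a hit.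

Is a bare electronic height the quantity to quote? Other kinds of energy stand beside it, and each has to be looked at in turn. The next rung carries a 17.7 kcal/mol barrier in electronic energy with zero-point energy above the reactant at its lowest located minimum at ωB97M-V/def2-TZVP//B3LYP-D3(BJ)/ma-def2-SVP (with p functions on hydrogen) in a conductor-like polarizable continuum model of water. Enthalpy brings a 17.9 kcal/mol barrier in enthalpy above the reactant at its lowest located minimum at ωB97M-V/def2-TZVP//B3LYP-D3(BJ)/ma-def2-SVP (with p functions on hydrogen) in a conductor-like polarizable continuum model of water.

The free energy of activation is the free-energy difference between the transition state and the reactant, the quantity that enters the rate of the step. For it the answer is a 17.4 kcal/mol barrier in free energy (harmonic, 1 atm) above the reactant at its lowest located minimum at ωB97M-V/def2-TZVP//B3LYP-D3(BJ)/ma-def2-SVP (with p functions on hydrogen) in a conductor-like polarizable continuum model of water.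

What of the low modes? Their treatment after Grimme yields a 17.3 kcal/mol barrier in free energy (low modes after Grimme, 1 atm) above the reactant at its lowest located minimum at ωB97M-V/def2-TZVP//B3LYP-D3(BJ)/ma-def2-SVP (with p functions on hydrogen) in a conductor-like polarizable continuum model of water. And the standard state? The two molar values are a 17.4 kcal/mol barrier in free energy (harmonic, 1 M) above the reactant at its lowest located minimum at ωB97M-V/def2-TZVP//B3LYP-D3(BJ)/ma-def2-SVP (with p functions on hydrogen) in a conductor-like polarizable continuum model of water and a 17.3 kcal/mol barrier in free energy (low modes after Grimme, 1 M) above the reactant at its lowest located minimum at ωB97M-V/def2-TZVP//B3LYP-D3(BJ)/ma-def2-SVP (with p functions on hydrogen) in a conductor-like polarizable continuum model of water.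

One question about the count remains: where does it start? The path has an end of its own to count from, and there the computed value stands as a 19.4 kcal/mol barrier in electronic energy above the minimum at the reactant end of the path at ωB97M-V/def2-TZVP//B3LYP-D3(BJ)/ma-def2-SVP (with p functions on hydrogen) in a conductor-like polarizable continuum model of water.

Where does the step lead?

The path ends with a -38.0 kcal/mol reaction energy in electronic energy between the minima at the two ends of the path at ωB97M-V/def2-TZVP//B3LYP-D3(BJ)/ma-def2-SVP (with p functions on hydrogen) in a conductor-like polarizable continuum model of water.

The geometry method gives a -40.3 kcal/mol reaction energy in electronic energy between the minima at the two ends of the path at B3LYP-D3(BJ)/ma-def2-SVP (with p functions on hydrogen) in a conductor-like polarizable continuum model of water.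

The separated products show a -35.1 kcal/mol reaction energy in electronic energy between the separate, relaxed molecules of the two sides at ωB97M-V/def2-TZVP//B3LYP-D3(BJ)/ma-def2-SVP (with p functions on hydrogen) in a conductor-like polarizable continuum model of water.

The blind forecast of -32.0 kcal/mol for the reaction energy in electronic energy between the separate, relaxed molecules of the two sides at ωB97M-V/def2-TZVP//B3LYP-D3(BJ)/ma-def2-SVP (with p functions on hydrogen) in a conductor-like polarizable continuum model of water came out 3.1 kcal/mol too high.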